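`C/[N:5]=[N+:9](\C)[N-:1]C(=O)C(F)(F)F.C[C:8](C)=[CH2:6]>>C[N:5]1[N:9](C)[N:1](C(=O)C(F)(F)F)[C:8](C)(C)[CH2:6]1`

`CC(=O)[N-:1]/[N+:9](C)=[N:5]/C.C[C:8](C)=[CH2:6]>>CC(=O)[N:1]1[N:9](C)[N:5](C)[CH2:6][C:8]1(C)C`

Taken from left to right as drawn, each of the two reactions is a 1,3-dipolar cycloaddition of an azimine to an alkene.

Both reactions share the alkene and the three-nitrogen chain N5, N9, N1 on the left-hand side. In the alkene, the methylene carbon C6 is doubly bonded to C8, which bears two methyl groups. In the azimine, N5 is doubly bonded to N9; N9 carries the formal positive charge and N1 the formal negative charge. The right-hand side of each reaction is a single molecule: a ring of five atoms, running N1, N9, N5, C6, C8, with single bonds throughout and no formal charges. Two bonds form, N5-C6 and N1-C8. N5-N9 drops to a single bond. C6-C8 drops to a single bond.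

The one group that is changed sits on N1, an atom whose bonds change. N1 carries a trifluoroacetyl group in the trifluoroacetyl member and an acetyl group in the acetyl member. The carbonyl carbon of this group is bonded directly to N1 on both sides of each reaction. The two groups differ at the carbon attached to that carbonyl carbon, which bears three fluorine atoms in the trifluoroacetyl member and three hydrogen atoms in the acetyl member; these atoms stand three bonds from N1. On the right-hand side, N1 is a ring atom, and the group is a substituent on the ring, next to both N9 and C8.

Reactants and products keep the structures optimised at B3LYP-D3(BJ)/def2-SVP, at whichever level their energy is computed; what is compared throughout is the electronic reaction energy in the gas phase; lower means more negative or less positive, and a lower member is named only where the two differ by more than 1.0 kcal/mol; one definition serves both members: right-hand side less left-hand side, taken between the separate, relaxed molecules of the two sides.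

Taken at B3LYP-D3(BJ)/def2-SVP, the reaction energy is -46.5 kcal/mol in the trifluoroacetyl member's case and -46.7 kcal/mol in the acetyl member's; the two differ by 0.2 kcal/mol: too close to call.

At ωB97M-V/def2-TZVP the trifluoroacetyl member shows a reaction energy of -47.1 kcal/mol, the acetyl member one of -48.3 kcal/mol; the two differ by 1.2 kcal/mol, with the acetyl member the lower.

The difference, the acetyl member's reaction energy less the trifluoroacetyl member's, is what a formal exchange would cost or give: the acetyl member's reaction forwards together with the trifluoroacetyl member's backwards.

As the level changes, the trifluoroacetyl member's reaction energy shifts by -0.6 kcal/mol, the acetyl member's by -1.6 kcal/mol; with its sign, the difference is -0.2 kcal/mol before and -1.2 kcal/mol after the change, 1.0 kcal/mol apart.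

From 214 reactions of this class 289 pairs were formed and counted: this change of level shifts a reaction energy by 1.4 kcal/mol and the difference within a pair by 0.8 kcal/mol, median sizes; in eight pairs out of ten the difference changes by at most 1.4 kcal/mol; a lower member can be named at B3LYP-D3(BJ)/def2-SVP in 224 pairs: at ωB97M-V/def2-TZVP the same member is lower in 203, the other in none, and the call is too close in 21; the pairs counted for the class include this pair.

For one more pair from the class, the difference at ωB97M-V/def2-TZVP can be put equal to the one at B3LYP-D3(BJ)/def2-SVP, a rule that is off by 1.4 kcal/mol or less eight times out of ten; of the 224 ranked pairs the ranking survives in 203; a difference changes by 0.8 kcal/mol in the median, a reaction energy on its own shifts by 1.4 kcal/mol: more, though not twice as much; the counts compare one setting with the other and give no verdict on either level.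

For this pair the rule is off by 1.0 kcal/mol, a miss within the 1.4 kcal/mol that covers eight pairs in ten; and a ranking is possible at ωB97M-V/def2-TZVP (the acetyl member lower) but not at B3LYP-D3(BJ)/def2-SVP.

How often such an estimate holds was counted on some computed cases of the class; for further cases it may hold less often.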